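Which bonds change in the reaction `CC[C:7](C)=[N+:4]=[N-:8].C[C:6]#[C:5]CO>>CC[C@@:7]1(C)[N:4]=[N:8][C:5](CO)=[C:6]1C`, and how high is the barrier of this step?

Two bonds have to be made, C7-C6 and N8-C5, and no bond has to break outright. The remaining changes fall on bonds that stay in place: C7-N4 drops to a single bond, and C6-C5, a triple bond as drawn, ends as a double bond. N4-N8 is drawn as a double bond on both sides of the arrow.

The partners are the diazo compound `CC[C:7](C)=[N+:4]=[N-:8]` and the alkyne `C[C:6]#[C:5]CO`. In the diazo compound, C7 carries a methyl and an ethyl group and is double-bonded to N4, which bears the formal positive charge; N8, at the end of the chain, bears the formal negative charge. The chain C7, N4, N8 therefore offers two ends for new bonds, C7 and N8. In the alkyne, C6 carries a methyl group and C5 carries the hydroxymethyl group, and these two carbons receive the new bonds. As drawn, C7 pairs with C6 and N8 pairs with C5, so the hydroxymethyl-bearing carbon ends up bonded to nitrogen. The hydroxyl group stands outside the bonds that change.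

The product `CC[C@@:7]1(C)[N:4]=[N:8][C:5](CO)=[C:6]1C` has a five-membered ring of C7, N4, N8, C5 and C6. Both nitrogens remain, joined by a double bond, and C5 and C6 are joined by a double bond. The formal charges are gone. C7 now bears four different groups, the methyl group, the ethyl group, N4 and C6, and it is drawn as one of its two mirror forms. At the transition state the reacting atoms form a ring of five atoms, with C7-C6 and N8-C5 forming in the same step.

Each number in a solvent rests on single points at the gas-phase geometries, in electronic energy at B3LYP-D3(BJ)/def2-SVP, and is set against the gas phase; the barrier is counted from the complex of the two partners; up to 0.5 kcal/mol counts as about the same. For this step the calculation finds a barrier of 19.4 kcal/mol in the gas phase. In acetonitrile the conductor-like model raises the barrier by 0.1 kcal/mol and SMD raises it by 0.4 kcal/mol: both count as about the same as in the gas phase. In toluene the conductor-like model raises the barrier by 0.1 kcal/mol and SMD raises it by 0.3 kcal/mol: both count as about the same as in the gas phase. Acetonitrile and toluene leave the barrier about where the other does, 0.0 kcal/mol apart, both in the conductor-like model. Charges are IAO charges. The labelled atoms are the diazo carbon C7, the nitrogens N4 and N8, and the alkyne carbons C5 and C6; at them C7-C6 and N8-C5 form, C7-N4 drops to a single bond, and C6-C5 ends as a double bond. The labelled atoms bear about as much charge, whatever its sign, at the transition state as at the reactant end of the path. In every 100 steps computed alike whose labelled atoms bear about as much charge, signs aside, at the transition state, acetonitrile in the conductor-like model lowers the barrier in 48, raises it in 17 and leaves it about the same in 35: this step belongs to the 35 with about the same barrier; in SMD acetonitrile leaves this step's barrier about the same.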